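Start with what is drawn. The reactant `Cc1c[cH:4][nH:3]c1` is a five-membered ring holding one nitrogen, N3, which already carries a hydrogen of its own. Next to it in the ring sits C4, a ring carbon bearing the hydrogen H4. The methyl group stands on a ring carbon that is joined neither to N3 nor to C4. In the product `CC1=C[NH2+:3][C-:4]=C1` the hydrogen H4 has moved over to the neighbouring atom. C4-H4 breaks and N3-H4 forms. The nitrogen now carries two hydrogens and a formal positive charge, and C4 is left with a formal negative charge. There is no second reagent, and the three reacting atoms N3, C4 and H4 make up a ring of three at the transition state.

What would one expect from these drawings alone? The forecaster reasoned that the ring's special stabilization would be lost on the way to the charged product, so that the product should lie well above the reactant. It reasoned that a hydrogen passing over one bond through a tight triangle should be poorly held by both partners at once, and that such a shift should be costly in itself. The forecaster thought that the methyl group would give no help to the negative charge growing on C4. The forecaster concluded that the barrier should be very high. The forecaster inferred that the transition state should look like the product, with the hydrogen already nearer to the nitrogen. The forecaster argued that the bond from carbon to hydrogen would have to stretch and weaken before the nitrogen could take the hydrogen up, and that the breaking would therefore come ahead of the making. It expected a single passage through one transition state, with no intermediate on the way.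

Now to the path itself, from the reactant end to the product end. Two conventions are needed. For the energies, the level is B3LYP-D3(BJ)/def2-SVP in the gas phase and the energies are given in electronic energy, unless something else is named; a barrier is counted from the minimum at the reactant end of the path. For the bonding, by bond order is meant the Wiberg bond order in the IAO basis, by charge the IAO charge.

The thing to watch is where H4 stands between its two partners. On the way up, the calculation gives this position: at 21% of the stretch of the path in which the bonds change the electronic energy at B3LYP-D3(BJ)/def2-SVP in the gas phase is 70.1 kcal/mol above the minimum at the reactant end of the path, with N3-H4 at 1.50 Å (bond order 0.12), C4-H4 at 1.19 Å (0.79).

Where does the top of the climb lie? According to the calculation, the transition state comes at 58% of the stretch of the path in which the bonds change. The calculation gives a barrier of 90.9 kcal/mol in electronic energy above the minimum at the reactant end of the path at B3LYP-D3(BJ)/def2-SVP in the gas phase. On the same geometries it gives a barrier of 87.6 kcal/mol in electronic energy above the minimum at the reactant end of the path at ωB97M-V/def2-TZVP//B3LYP-D3(BJ)/def2-SVP in the gas phase. On the height, the blind forecast of 72.0 kcal/mol for the barrier in electronic energy above the minimum at the reactant end of the path at B3LYP-D3(BJ)/def2-SVP in the gas phase came out 18.9 kcal/mol too low.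

Past the top, look again at the two distances from H4 and at the energy. In the calculation, at 77% of the stretch of the path in which the bonds change the electronic energy at B3LYP-D3(BJ)/def2-SVP in the gas phase is 87.6 kcal/mol above the minimum at the reactant end of the path, with N3-H4 at 1.07 Å (bond order 0.72), C4-H4 at 1.61 Å (0.15).

Three questions remain from the forecast. On the place of the transition state, the blind forecast that the transition state would be late holds: judged by how far the bond changes have come, the transition state is late. On the number of events along the way, the forecast that the path would run in one stage holds: along the path the bonds change in one stage. For the two bonds to H4 the calculation finds that C4-H4 is half changed at 48% of the stretch of the path in which the bonds change and that N3-H4 is half changed at 51% of that stretch. On the sequence, the blind forecast that C4-H4 would change before N3-H4 along the path stays open: the calculation does not settle it.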